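The bonds to be made in `CC[N-:1]/[N+:5](C)=[N:6]/C.FC(F)[C:4]#[CH:8]>>CC[N:1]1[N:5](C)[N:6](C)[C:4](C(F)F)=[CH:8]1` are N6-C4 and N1-C8. The step drawn here, read from left to right, is a 1,3-dipolar cycloaddition of an azimine to an alkyne. The azimine `CC[N-:1]/[N+:5](C)=[N:6]/C` is a chain of three nitrogens. N1 at one end carries an ethyl group and the formal negative charge, N5 in the middle carries a methyl group and the formal positive charge, and N6 at the other end carries a methyl group and is drawn double-bonded to N5. The alkyne `[CH:8]#[C:4]C(F)F` has its triple bond between C4 and C8, with a difluoromethyl group on C4 and one hydrogen on C8. The new bonds pair the methyl-bearing end N6 with the substituted carbon C4, and the ethyl-bearing end N1 with the hydrogen-bearing carbon C8. Nothing has to be broken outright: N6-N5 drops to a single bond, and C4-C8 drops to a double bond. The product `CC[N:1]1[CH:8]=[C:4](C(F)F)[N:6](C)[N:5]1C` is a five-membered ring of N1, N5, N6, C4 and C8, and it carries no formal charges. A solvent model enters by single points alone, on the geometries optimised in the gas phase; the zero of every barrier is the separated molecules; every barrier here is an electronic energy at B3LYP-D3(BJ)/def2-SVP. This step has a barrier of 15.6 kcal/mol in the gas phase and one of 15.4 kcal/mol in a conductor-like polarizable continuum model of acetonitrile; that makes a shift of -0.2 kcal/mol. With 406 steps of this class counted, the shifts centre on a median of +3.6 kcal/mol, with eight of ten inside +1.4 kcal/mol to +5.9 kcal/mol; this step is one of the counted; it lies below that span. Should a further step of the class come up, add 3.6 kcal/mol to its barrier in the gas phase to estimate the one in the conductor-like model of acetonitrile; the margin on that is 2.3 kcal/mol, the farthest that the span runs from its median; that margin is on the change of medium alone; the margin of this class is larger than half of its median shift (2.3 kcal/mol against 3.6 kcal/mol): in eight of ten counted steps the barrier shifts the same way, by +1.4 kcal/mol at one end and +5.9 kcal/mol at the other. Carried out on this step, the rule gives 15.6 kcal/mol plus 3.6 kcal/mol, that is 19.2 kcal/mol; the calculation in the conductor-like model of acetonitrile gives 15.4 kcal/mol, so that 3.8 kcal/mol lies between the two, outside the margin; with nothing added the gap would be 0.2 kcal/mol: on this step the rule does worse than leaving the barrier as it is.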